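At the reactant end of the path, before any bond has started to change, two separate molecules are present, and neither has a ring. The step as drawn is `CC[CH:5]=[C:2]=O.FC(F)(F)C=[C:9]=[O:4]>>CC[C@H:5]1[C:2](=O)[O:4]/[C:9]1=C/C(F)(F)F`.

The step drawn here, read from left to right, is a [2+2] cycloaddition of two ketenes to a 4-alkylidene beta-lactone (the diketene type).

What is the molecule with the ethyl group? It is `CC[CH:5]=[C:2]=O`. C5 is joined by a double bond to C2, and C2 is joined by a double bond to an oxygen atom that bears no label. C5 carries one hydrogen and the ethyl group. C2 carries no further group, so its two double bonds are all it has.

What is the other molecule? It is `FC(F)(F)C=[C:9]=[O:4]`, built on the same plan. C9 is the central carbon, joined by a double bond to O4 and by a double bond to an unlabelled carbon. That unlabelled carbon carries one hydrogen and the trifluoromethyl group, so the trifluoromethyl group stands next to the carbon that is bonded to C9, and C9 itself carries neither hydrogen nor substituent.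

Which new bonds are made? Two bonds form, and both run between the two molecules. C5-C9 forms between the ethyl-bearing carbon of one molecule and the central carbon of the other. C2-O4 forms between the central carbon of the ethyl-bearing molecule and the oxygen of the other.

What happens to the bonds that are already there? None of them breaks. C5-C2 drops to a single bond, and C9-O4 drops to a single bond. As drawn, the double bond from C2 to its unlabelled oxygen is present on both sides of the arrow, and so is the double bond from C9 to the carbon next to the trifluoromethyl group.

What comes out? The product is `CC[C@H:5]1[C:2](=O)[O:4]/[C:9]1=C/C(F)(F)F`, which holds a four-membered ring. Going round it, one meets C5, C2, O4 and C9, and then C5 again. C5 is now a saturated ring carbon with its hydrogen and its ethyl group, drawn with a defined configuration. C2 is a carbonyl carbon bonded to the ring oxygen O4. C9 bears a double bond outside the ring, to the carbon with the hydrogen and the trifluoromethyl group, and that double bond is also drawn with a defined geometry.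

A bond's progress is the share made of its change in Wiberg bond order from end to end of the path; the energies, electronic, in the gas phase, at B3LYP-D3(BJ)/def2-SVP, count from the complex of the two partners. This step's barrier is 15.1 kcal/mol and its reaction energy -26.9 kcal/mol. The saddle point in numbers: C5-C9 1.64 Å (bond order 0.74) and C2-O4 2.39 Å (bond order 0.12). The 251 steps of its class, computed alike, have a median of 33% for how far the two forming bonds have come at the saddle point, and eight of ten lie between 26% and 44%; here it is 43% on the mean: this step lies at the upper edge of that span, within a point of its end. Cut in two at their median reaction energy, -30.8 kcal/mol, these steps part so: the more downhill half has its saddle points at a median of 28%, the other half at 39%: in this class the bonds have come less far at the saddle points of the more downhill steps; this step is of the less downhill half. Its class beside two others computed alike, in the order of their median reaction energies; each gives that median and the median of how far the bonds have come at the saddle points: 78 steps of the kind a Diels-Alder reaction with an alkyne as the dienophile: -54.9 kcal/mol, 29%; this step's own class, 251 steps: -30.8 kcal/mol, 33%; 284 steps of the kind a four-electron ring opening of a 1-azetine: -6.2 kcal/mol, 46%. In 97 of every 100 steps of this step's class the bond that stands in C5-C9's place is further along at the saddle point than the one in C2-O4's, in 0 the other way round; in 3 the two are level or no call can be made; in this step C5-C9 is the further along. Within 11 points of the median of this step's class: there lie eight of ten or more of its steps, and so much a next step of the class has to allow for; less far the more downhill that next step is.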